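`[CoH:4]<-1(<-[C-]#[O+])(<-[C-:5]#[O+])(<-[P:1](C)(C)C)<-[CH:2](=[CH2:3]1)[C@H]1Cc2c(C1)nc(N)nc2N(c1ccc(OC)cc1)C`

A: Both sides of the step keep the same far end: a cyclopentane ring fused to a pyrimidine, and that pyrimidine bears an amino group and a methyl(methoxyphenyl)amino group. The ring carbon bonded to C2 stays a stereocentre throughout.

B: Then show me the cobalt hydride alkene complex and the alkyl complex it becomes.

A: `[CoH:4]<-1(<-[C-]#[O+])(<-[C-:5]#[O+])(<-[P:1](C)(C)C)<-[CH:2](=[CH2:3]1)[C@H]1Cc2c(C1)nc(N)nc2N(c1ccc(OC)cc1)C>>[Co:4](<-[P:1](C)(C)C)(<-[C-:5]#[O+])([C@@H:2]([C@H]1Cc2c(nc(N)nc2N(C)c2ccc(OC)cc2)C1)[CH3:3])<-[C-]#[O+]`

B: What sits on the metal?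

A: In the starting complex Co4 holds trimethylphosphine and two carbon monoxide ligands. H4 is bonded to Co4 as well, and the alkene C2-C3 is held side-on, with the ring on C2 and C3 as its bare methylene end.

B: What does the step do to them?

A: The step is a hydride shift from cobalt to the end carbon of a bound alkene.

B: And on the far side of the drawing?

A: There C2 is bonded to Co4 and carries the ring and C3, now a methyl group. C3-H4 forms while Co4-H4 and Co4-C3 turn into an agostic contact.

B: What stands behind the three points?

A: Both geometries and energies were computed with OrbMol v2, a neural network potential; OrbMol v2 approximates ωB97M-V/def2-TZVPD, and a small network taught at that level on like steps corrected energies and geometries alike.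

B: In which spin state, and with which ligand arrangement?

A: All three points were computed with paired spins, as a singlet. One arrangement of the ligands was computed.

B: The drawing leaves the shape open. How does the alkene lie against the hydride?

A: The alkene starts turned across the bond from Co4 to H4 and has not fully lined up at the transition state.

B: Where does the phosphine stand?

A: On Co4, P1 starts beside H4, and at the end it still stands beside H4.

B: How far has H4 travelled toward C3?

A: C3-H4 is 1.63 Å at the saddle point and 1.16 Å at the end, and the angle Co4-H4-C3 measures 84° in the transition state.

B: And how does cobalt hold on to H4 and C3 along the way?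

A: At the start Co4-H4 is 1.47 Å, at the transition state 1.49 Å, at the end 1.77 Å. At the start Co4-C3 is 2.05 Å, at the transition state 2.08 Å, at the end 2.22 Å.

B: What happens between the alkene carbons, and between C2 and the metal?

A: C2-C3 runs from 1.40 Å at the start to 1.42 Å at the saddle and to 1.50 Å at the end. Co4-C2 runs from 2.04 Å at the saddle point to 1.95 Å at the end.

B: Does the carbon monoxide with C5 take part?

A: At the transition state Co4-C5 comes to 1.77 Å; it is 1.80 Å at the start and 1.76 Å at the end.

B: Has cobalt let go of H4 and C3 at the end?

A: It is not drawn, but at the end H4 and C3 are still held by Co4, an agostic contact.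

B: Now the energies.

A: The scale is gas-phase electronic energy, from the starting minimum. The path passes through a saddle point 13.4 kcal/mol above the start. The path started from a single initial conformer.

B: And where does it finish?

A: The end lies 1.5 kcal/mol above the start, which leaves a barrier of 11.9 kcal/mol for the way back.

B: What goes with these energies for a moving hydrogen?

A: The electronic energies contain no zero-point energy, and a hydrogen moves in this step.

B: And the rest of the molecule?

A: No other reactive group of the molecule was tried.

B: And the rest of the cycle?

A: Only this one step of the cycle was computed. The calculation did not choose which carbon ends on cobalt; the drawing set it.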